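What changes in the bonds of `COc1ccccc1[N+:4]([CH-:2][CH:3]=[CH2:5])=[CH2:7]>>COc1ccccc1[N:4]1[CH:2]=[CH:3][CH2:5][CH2:7]1`, and what barrier does this step have? As drawn, from left to right, this step is a 1,5-electrocyclisation of a C-vinyl azomethine ylide. One bond has to be made, C7-C5, and no bond has to be broken outright: N4-C7 drops to a single bond, C3-C5 drops to a single bond, and C2-C3 rises to a double bond. The reactant is an open chain of five heavy atoms, running C7, N4, C2, C3, C5, and the two carbons that must join are the ends of that chain. C7 is a methylene end, doubly bonded to N4, and N4 bears the formal positive charge. C2 carries one hydrogen and the formal negative charge, and it is singly bonded to N4 on one side and to C3 on the other. C3 also carries one hydrogen and is doubly bonded to C5, the second methylene end; C3 and C5 form the vinyl group on C2. The third substituent on N4 is a phenyl ring with a methoxy group on the ring carbon next to the one bonded to N4. The product is neutral and has a new five-membered ring, closed by the C7-C5 bond, with N4 as a ring atom still bearing the methoxyphenyl group. C5 and C7 now form a saturated stretch with two hydrogens each, and the double bond C2-C3 stands next to N4. Gas phase, electronic energies, barriers from the reactant at its lowest located minimum; the geometries come from B3LYP-D3(BJ)/def2-SVP. At B3LYP-D3(BJ)/def2-SVP this step's barrier is 9.5 kcal/mol, at ωB97M-V/def2-TZVP 8.8 kcal/mol: a move by -0.7 kcal/mol. In its class, 93 steps computed alike, the same change comes to -1.6 kcal/mol in the median and to between -1.9 kcal/mol and -0.6 kcal/mol in eight of ten: this step lies inside that span. A next step of this class computed alike: its barrier at B3LYP-D3(BJ)/def2-SVP plus the class's median, give or take 1.0 kcal/mol, is what to expect at ωB97M-V/def2-TZVP: it held in eight of ten or more of these steps. On this step itself 9.5 kcal/mol with the median added gives 7.9 kcal/mol, 0.9 kcal/mol from the 8.8 kcal/mol at ωB97M-V/def2-TZVP: within that allowance; taken as it is, the barrier at B3LYP-D3(BJ)/def2-SVP misses that at ωB97M-V/def2-TZVP by 0.7 kcal/mol; this step is itself among the 93 steps counted.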